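Bonds to make in `C=CC[N:4]=[N+:1]=[N-:9].N#C[C:8]#[C:2]C#N>>C=CC[n:4]1[n:1][n:9][c:2](C#N)[c:8]1C#N`: N4-C8 and N9-C2, two new ones. N4 is the azide nitrogen that carries the allyl chain, and C8 and C2 are the two alkyne carbons, each bearing a cyano group. Nothing else is cut as drawn: N1 stays between N4 and N9, and C8 stays joined to C2. The product ring has five atoms, N4, N1, N9, C2 and C8, and the terminal double bond of the allyl chain is drawn unchanged on both sides.

As drawn, from left to right, this step is a 1,3-dipolar cycloaddition of an azide to an alkyne.

Open questions for later me: how high does the saddle point stand above the two separate molecules, how much does that number depend on the level, and how much energy separates the ring product from the starting pair?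

The saddle point and the minima on both sides were optimised at B3LYP-D3(BJ)/def2-SVP, and every other level here is a single point on those structures. The level is B3LYP-D3(BJ)/def2-SVP in the gas phase, the energies are given in electronic energy and a barrier is counted from the separated molecules, unless something else is named. The saddle point of this step comes with a 9.9 kcal/mol barrier in electronic energy above the separated molecules at B3LYP-D3(BJ)/def2-SVP in the gas phase. The first single point gives a 12.0 kcal/mol barrier in electronic energy above the separated molecules at PBE0-D3(BJ)/def2-TZVP//B3LYP-D3(BJ)/def2-SVP in the gas phase. The second brings a 13.9 kcal/mol barrier in electronic energy above the separated molecules at M06-2X/6-311+G(d,p)//B3LYP-D3(BJ)/def2-SVP in the gas phase. A third yields a 14.1 kcal/mol barrier in electronic energy above the separated molecules at ωB97M-V/def2-TZVP//B3LYP-D3(BJ)/def2-SVP in the gas phase. The fourth of these single points has a 12.5 kcal/mol barrier in electronic energy above the separated molecules at ωB97X-D/def2-SVP//B3LYP-D3(BJ)/def2-SVP in the gas phase.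

Now the product end of the step, in the same order. The starting entry is a reaction energy that comes to -71.2 kcal/mol in electronic energy between the separate, relaxed molecules of the two sides at B3LYP-D3(BJ)/def2-SVP in the gas phase. The first single point brings a reaction energy that comes to -76.2 kcal/mol in electronic energy between the separate, relaxed molecules of the two sides at PBE0-D3(BJ)/def2-TZVP//B3LYP-D3(BJ)/def2-SVP in the gas phase. The second has a reaction energy that comes to -74.4 kcal/mol in electronic energy between the separate, relaxed molecules of the two sides at M06-2X/6-311+G(d,p)//B3LYP-D3(BJ)/def2-SVP in the gas phase. The third comes with a reaction energy that comes to -76.4 kcal/mol in electronic energy between the separate, relaxed molecules of the two sides at ωB97M-V/def2-TZVP//B3LYP-D3(BJ)/def2-SVP in the gas phase. The fourth gives a reaction energy that comes to -80.4 kcal/mol in electronic energy between the separate, relaxed molecules of the two sides at ωB97X-D/def2-SVP//B3LYP-D3(BJ)/def2-SVP in the gas phase.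

Back to the barrier, this time as differences against the level of the geometry, one single point at a time. Beginning again with the first, from B3LYP-D3(BJ)/def2-SVP to PBE0-D3(BJ)/def2-TZVP//B3LYP-D3(BJ)/def2-SVP the barrier, counted from the separated molecules, rises by 2.1 kcal/mol; both barriers are in electronic energy in the gas phase. For the second, from B3LYP-D3(BJ)/def2-SVP to M06-2X/6-311+G(d,p)//B3LYP-D3(BJ)/def2-SVP the barrier, counted from the separated molecules, rises by 4.0 kcal/mol; both barriers are in electronic energy in the gas phase. For the third, from B3LYP-D3(BJ)/def2-SVP to ωB97M-V/def2-TZVP//B3LYP-D3(BJ)/def2-SVP the barrier, counted from the separated molecules, rises by 4.2 kcal/mol; both barriers are in electronic energy in the gas phase. And for the fourth, from B3LYP-D3(BJ)/def2-SVP to ωB97X-D/def2-SVP//B3LYP-D3(BJ)/def2-SVP the barrier, counted from the separated molecules, rises by 2.6 kcal/mol; both barriers are in electronic energy in the gas phase.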